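For the step `CCC(=O)[C@@H:5]1[CH2:6][C:3](c2ccccc2)=[N:2]1>>CCC(=O)/[CH:5]=[N:2]\[C:3](c1ccccc1)=[CH2:6]`, which bonds between the labelled atoms have to be made and broken, what sits at each reacting atom, and what does the calculation give for the barrier?

The step drawn here, read from left to right, is a four-electron ring opening of a 1-azetine.

The bond to be broken is C6-C5, a single bond of the ring. No pair of atoms that stands apart in the reactant becomes bonded in the product. Three other bonds change their order in the same step: C6-C3 rises to a double bond, N2-C5 rises to a double bond, and C3-N2 drops to a single bond.

The reactant `CCC(=O)[C@@H:5]1[CH2:6][C:3](c2ccccc2)=[N:2]1` is a ring of four atoms, N2, C3, C6 and C5 in that order around it. C3 bears a phenyl group outside the ring. C6 is a methylene carbon and carries two hydrogens and no other substituent. C5 carries one hydrogen and a propanoyl group, whose carbonyl carbon is bonded directly to C5 and carries an ethyl group on its other side. C5 is the stereocentre of the reactant. N2 bears no substituent: its two neighbours are C3 and C5. Neither the phenyl group nor the propanoyl group has a bond on the list of changes, and each remains on its atom.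

The product `[CH2:6]=[C:3](/[N:2]=[CH:5]\C(=O)CC)c1ccccc1` has no ring other than the phenyl group: it is an open chain ending in a methylene group at C6, and C3 and the carbonyl carbon stand on the same side of the new double bond N2-C5.

Electronic energies in the gas phase, barriers from the reactant at its lowest located minimum; both levels on geometries from B3LYP-D3(BJ)/def2-SVP.

This step's barrier is 33.1 kcal/mol at B3LYP-D3(BJ)/def2-SVP and 31.8 kcal/mol at B3LYP-D3(BJ)/def2-TZVP: it moves by -1.3 kcal/mol.

The 328 steps of its class computed alike show -1.3 kcal/mol in the median for that change, eight of ten between -1.7 kcal/mol and -0.7 kcal/mol: this step lies inside that span.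

In eight of ten or more of these steps the class's median, added to the barrier at B3LYP-D3(BJ)/def2-SVP, gave the barrier at B3LYP-D3(BJ)/def2-TZVP to within 0.6 kcal/mol: on a next step of the class computed alike allow for that much.

For this step too the sum came within the allowance: 31.8 kcal/mol, 0.0 kcal/mol from its barrier at B3LYP-D3(BJ)/def2-TZVP.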